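The ring of `CO[C:2](=O)[C@@:7]1(C)[CH:1]=[CH:8][C:5](COC(C)=O)=[CH:6]1` has five carbon atoms. One of them, C7, is quaternary: it carries a methyl group and the carbonyl carbon C2 of a methyl ester group. Its two ring neighbours are C1 and C6, and each of these bears one hydrogen. C1 is joined by a double bond to C8, which also bears one hydrogen. C6 is joined by a double bond to C5, and C5 carries the acetoxymethyl group. C5 and C8 are bonded to each other, which closes the ring. So C7 is the only ring atom with no double bond, and it is the stereocentre of the molecule.

The reaction as drawn, with labels on the reacting atoms, is `CO[C:2](=O)[C@@:7]1(C)[CH:1]=[CH:8][C:5](COC(C)=O)=[CH:6]1>>CO[C:2](=O)[C@@H:1]1[C:7](C)=[CH:6][C:5](COC(C)=O)=[CH:8]1`. The step drawn here, read from left to right, is a [1,5]-sigmatropic shift of an acyl group around a cyclopentadiene ring. On the right of the arrow C2 is bonded to C1, and the ester group is otherwise unchanged: it keeps its methoxy group and its carbonyl oxygen. C1 keeps its hydrogen and is now the stereocentre. C7 keeps its methyl group, and C5 keeps the acetoxymethyl group. In the drawing C2-C1 forms and C2-C7 breaks. C7-C6 rises to a double bond, and C8-C5 rises to a double bond as well. C1-C8 drops to a single bond, and so does C5-C6.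

C2 is the atom to watch along the path, with its bonds to C1 and C7. For all that comes next, energies are given in electronic energy at B3LYP-D3(BJ)/def2-SVP in the gas phase, unless something else is named, and a barrier is counted from the minimum at the reactant end of the path. By bond order is meant the Wiberg bond order in the IAO basis. At C2, the calculation shows that 3% into the stretch of the path in which the bonds change, the electronic energy at B3LYP-D3(BJ)/def2-SVP in the gas phase stands at 6.4 kcal/mol above the minimum at the reactant end of the path; C2-C1 is 2.23 Å long (bond order 0.07), C2-C7 is 1.57 Å long (0.86).

Where does the transition state lie? The transition state lies at 47% of the stretch of the path in which the bonds change.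

And how much of the change in bond order at C2 has been made at that point? In the calculation, the two forming and breaking bonds have made 49% of their change in bond order at the transition state, on average: by that measure (under 40% early, over 60% late) it is central; where it lies on the way, in per cent of the stretch, is another measure.

How high is the barrier of the step? The calculation gives the step a barrier in electronic energy above the minimum at the reactant end of the path at B3LYP-D3(BJ)/def2-SVP in the gas phase that comes to 25.5 kcal/mol, and beside it stands a barrier in electronic energy above the minimum at the reactant end of the path at ωB97M-V/def2-TZVP//B3LYP-D3(BJ)/def2-SVP in the gas phase that comes to 28.7 kcal/mol.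

The path runs in one stage. Look again at C2 and the two ring atoms C1 and C7: 51% into the stretch of the path in which the bonds change, the electronic energy at B3LYP-D3(BJ)/def2-SVP in the gas phase stands at 25.1 kcal/mol above the minimum at the reactant end of the path; C2-C1 is 1.84 Å long (bond order 0.50), C2-C7 is 1.92 Å long (0.37).

At 51% of that stretch the path is not yet at its end: the energy there lies 29.8 kcal/mol above the minimum at the product end of the path. Computed over the full path, the step has a reaction energy in electronic energy between the minima at the two ends of the path at B3LYP-D3(BJ)/def2-SVP in the gas phase that comes to -4.7 kcal/mol.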